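A: The structures, as drawn: `C[N+:6]([B-:7](Cl)(Cl)[CH2:8][CH:1]=[CH2:9])=[CH2:2]>>C[N:6]([B:7](Cl)Cl)[CH2:2][CH2:9][CH:1]=[CH2:8]`. B7 carries two chlorines, N6 and an allyl group bound through C8. N6 carries a methyl group and a double bond to the methylene carbon C2. Formally, N6 is positive and B7 negative.

B: And the other end of the allyl group?

A: That is C9, a methylene carbon joined to C1 by a double bond. In the product C9-C2 forms and C8-B7 breaks. C1-C8 rises to a double bond, C9-C1 drops to a single bond, and N6-C2 drops to a single bond as well.

B: So what is this step?

A: As drawn, from left to right, this step is a transfer of the allyl group from boron to the imine carbon within the adduct of an allylborane with an imine, over a ring of six, giving an aminoborane.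

B: What shape do the reacting atoms take at the saddle point?

A: In the calculation they form a ring of six atoms, a boat.

B: Then the open questions. How high is the barrier? How far does the number move with the kind of energy, the level and the medium? Where does the step end?

A: Energies are given in electronic energy at ωB97M-V/def2-TZVP//B3LYP-D3(BJ)/def2-SVP in the gas phase and a barrier is counted from the reactant at its lowest located minimum, unless something else is named. The saddle point stands at a 16.6 kcal/mol barrier at ωB97M-V/def2-TZVP//B3LYP-D3(BJ)/def2-SVP in the gas phase, in electronic energy, above the reactant at its lowest located minimum.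

B: And with zero-point energy?

A: The step then has a 16.6 kcal/mol barrier at ωB97M-V/def2-TZVP//B3LYP-D3(BJ)/def2-SVP in the gas phase, in electronic energy with zero-point energy, above the reactant at its lowest located minimum.

B: Enthalpy next?

A: The enthalpy of activation is the heat content of the saddle point minus that of the reactant, with zero-point and thermal energy counted in. The step has a 15.9 kcal/mol barrier at ωB97M-V/def2-TZVP//B3LYP-D3(BJ)/def2-SVP in the gas phase, in enthalpy, above the reactant at its lowest located minimum.

B: Free energy?

A: The saddle point then has an 18.0 kcal/mol barrier at ωB97M-V/def2-TZVP//B3LYP-D3(BJ)/def2-SVP in the gas phase, in free energy (harmonic, 1 atm), above the reactant at its lowest located minimum. The other standard state brings an 18.0 kcal/mol barrier at ωB97M-V/def2-TZVP//B3LYP-D3(BJ)/def2-SVP in the gas phase, in free energy (harmonic, 1 M), above the reactant at its lowest located minimum.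

B: And the low modes?

A: Their treatment brings a 17.6 kcal/mol barrier at ωB97M-V/def2-TZVP//B3LYP-D3(BJ)/def2-SVP in the gas phase, in free energy (low modes after Grimme, 1 atm), above the reactant at its lowest located minimum. Beside it stands a 17.6 kcal/mol barrier at ωB97M-V/def2-TZVP//B3LYP-D3(BJ)/def2-SVP in the gas phase, in free energy (low modes after Grimme, 1 M), above the reactant at its lowest located minimum.

B: Same structures, other levels: what then?

A: One set of structures, the saddle point and the minima on both sides as optimised at B3LYP-D3(BJ)/def2-SVP, gives a barrier in electronic energy above the reactant at its lowest located minimum in the gas phase of 13.1 kcal/mol at B3LYP-D3(BJ)/def2-SVP, 15.4 kcal/mol at M06-2X/6-311+G(d,p), 14.3 kcal/mol at M06-2X/6-31G(d), 11.4 kcal/mol at PBE0-D3(BJ)/def2-SVP and 16.6 kcal/mol at ωB97M-V/def2-TZVP.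

B: And against the level of the geometry itself?

A: Going from B3LYP-D3(BJ)/def2-SVP to M06-2X/6-311+G(d,p)//B3LYP-D3(BJ)/def2-SVP, in electronic energy in the gas phase, raises the barrier, counted from the reactant at its lowest located minimum, by 2.3 kcal/mol. Likewise, going from B3LYP-D3(BJ)/def2-SVP to M06-2X/6-31G(d)//B3LYP-D3(BJ)/def2-SVP, in electronic energy in the gas phase, raises the barrier, counted from the reactant at its lowest located minimum, by 1.2 kcal/mol. In the remaining case, going from B3LYP-D3(BJ)/def2-SVP to PBE0-D3(BJ)/def2-SVP//B3LYP-D3(BJ)/def2-SVP, in electronic energy in the gas phase, lowers the barrier, counted from the reactant at its lowest located minimum, by 1.7 kcal/mol.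

B: What do the solvent models do?

A: At B3LYP-D3(BJ)/def2-SVP, in electronic energy, a conductor-like polarizable continuum model of acetonitrile in place of the gas phase raises the barrier, counted from the reactant at its lowest located minimum, by 2.6 kcal/mol. Beside it, at B3LYP-D3(BJ)/def2-SVP, in electronic energy, the SMD (solvation model based on density) continuum model of acetonitrile in place of the gas phase raises the barrier, counted from the reactant at its lowest located minimum, by 2.1 kcal/mol.

B: And the second solvent?

A: At B3LYP-D3(BJ)/def2-SVP, in electronic energy, a conductor-like polarizable continuum model of toluene in place of the gas phase raises the barrier, counted from the reactant at its lowest located minimum, by 1.4 kcal/mol. Beside it, at B3LYP-D3(BJ)/def2-SVP, in electronic energy, the SMD (solvation model based on density) continuum model of toluene in place of the gas phase moves the barrier, counted from the reactant at its lowest located minimum, by 0.9 kcal/mol: the two values count as about the same.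

B: Where does the step lead?

A: The step has a -21.9 kcal/mol reaction energy at ωB97M-V/def2-TZVP//B3LYP-D3(BJ)/def2-SVP in the gas phase, in electronic energy, between the minima at the two ends of the path. It also shows a -22.7 kcal/mol reaction energy at B3LYP-D3(BJ)/def2-SVP in the gas phase, in electronic energy, between the minima at the two ends of the path.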